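`[Rh+2:6]<-1<-2<-3<-4(<-[n:3]5c(cccc5)-c5noc([cH:1]5)-c5cc(c(O)c(O)c5)[N+](=O)[O-])(<-[cH]5[cH-]4[cH]3[cH]2[cH]15)[O:5]C(=[O:4])C`

On both sides of the step, the cyclopentadienyl ring, pyridine nitrogen N3 and oxygen O5 stay on rhodium Rh6, and your question, what it costs to pass H1 from C1 to the acetate, plays out around them. Here is the step: `[Rh+2:6]<-1<-2<-3<-4(<-[n:3]5c(cccc5)-c5noc([cH:1]5)-c5cc(c(O)c(O)c5)[N+](=O)[O-])(<-[cH]5[cH-]4[cH]3[cH]2[cH]15)[O:5]C(=[O:4])C>>[Rh+2:6]<-1<-2<-3<-4<-5(<-[O:5]=C(C)[OH:4])([c:1]6c(onc6-c6cccc[n:3]65)-c5cc(c(c(O)c5)O)[N+]([O-])=O)<-[cH]5[cH-]4[cH]1[cH]3[cH]52`.

What happens here is a carbon-hydrogen cleavage at rhodium in which a bound carboxylate takes the hydrogen. In the drawing Rh6-C1 and H1-O4 form while C1-H1 breaks. Energies and geometries were obtained with a neural network potential named OrbMol v2. Follow the substrate outward from N3: the pyridine ring carries an isoxazole ring, and C1 is the ring carbon of that isoxazole bearing H1. On one side of C1 sits the carbon joined to pyridine, and on the other the carbon joined to a benzene ring with two hydroxyl groups and a nitro group. In the starting complex Rh6 bears cyclopentadienyl and acetate. Acetate sits on the metal through O5, and O4 is its free oxygen. At the start C1 touches Rh6, although the drawing gives no bond. The new bond closes a five-membered ring of Rh6, N3, two carbons and C1, and acetic acid stays on the metal through O5. The system carries one positive charge, with no counterion. The start is the form with one arm of the carboxylate free, and the cost of getting there from the chelate is not counted.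

The forecaster saw the drawing, the type of step and a note on the start, and no number. It took the metal for a cationic rhodium centre made hungry for electrons by a small, unsubstituted cyclopentadienyl ring, with the pyridine nitrogen holding C1 against the metal and O4 free to pull H1 through a six-membered arrangement. It reasoned that much of the cost of organising the complex had already been paid, and that the electron-poor isoxazole ring and the positive charge made H1 fairly acidic, which pointed to a low barrier and an early-to-middle saddle point. Against this it weighed the strain of closing a five-membered ring with the metal, fused to a five-membered heteroaromatic ring, and it gave the remote nitro catechol ring only a slight say. For the end, it set a strong metal-carbon bond and an oxygen-hydrogen bond against the lost carbon-hydrogen and metal-acetate bonds, with acetic acid still held through its carbonyl oxygen, and it looked for a slightly downhill step. At the transition state it pictured the bond from rhodium to C1 already short and C1-H1 well stretched.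

Now the calculation, starting with the new bond to the metal. Rh6-C1 runs from 2.40 Å before the step to 2.16 Å at the transition state and to 2.03 Å after the step. The forecast of 2.18 Å for Rh6-C1 in the transition state was 0.02 Å too long. Next comes the hydrogen. C1-H1 goes from 1.08 Å before the step to 1.26 Å in the transition structure. On C1-H1 at the saddle point the forecaster named 1.33 Å, which is 0.07 Å too long. H1-O4 runs from 1.37 Å in the transition state to 0.99 Å after the step. The angle C1-H1-O4 measures 178° in the transition structure. Then look at the atoms that stay on the metal. At the transition state Rh6-N3 stands at 2.11 Å; it is 2.12 Å before the step and 2.12 Å after the step. Rh6-O5 is 2.03 Å before the step, 2.07 Å in the transition state and 2.14 Å after the step. The angle N3-Rh6-C1 is 78° in the transition state and 79° after the step. The angle O5-Rh6-C1 measures 96° at the saddle.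

Now the energies. OrbMol v2 was fitted to ωB97M-V/def2-TZVPD, and a small network taught at this level on like steps corrected the electronic energies. Electronic energies include no zero-point energy, and a hydrogen moves in this step. The scale is gas-phase electronic energy, from the starting form. The calculation puts a 5.1 kcal/mol barrier on this step. A single starting conformer stands behind the barrier. On the barrier the forecaster named 9.0 kcal/mol, which is 3.9 kcal/mol too high. The end lies 10.7 kcal/mol below the start. On the end minus the start the forecaster offered -3.0 kcal/mol, which is 7.7 kcal/mol too high.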